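Groups first, as drawn in `C[C@@H:6]1[CH:3]=[C:7](c2ccccc2F)[CH2:8][C:5]1=[O:2]>>C/[CH:6]=[CH:3]/[C:7](c1ccccc1F)=[CH2:8].[C-:5]#[O+:2]`: the ketone carbon C5, double-bonded to O2, has C6 on one side and C8 on the other.

As drawn, from left to right, this step is a cheletropic loss of carbon monoxide from a cyclic ketone to a diene.

C6 carries a methyl group and one hydrogen, and it is a drawn stereocentre. C8 is a methylene carrying two hydrogens. The ring is five-membered. Its carbon-carbon double bond joins C3 and C7. C3 carries one hydrogen, and C7 carries a phenyl ring with a fluorine on the carbon next to the point of attachment. On the right stand two molecules: the open-chain diene `[CH2:8]=[C:7](/[CH:3]=[CH:6]/C)c1ccccc1F` and carbon monoxide `[C-:5]#[O+:2]`. C6-C5 breaks and C8-C5 breaks, and C5 leaves with O2. No bond forms between atoms that were apart on the left. C6-C3 rises to a double bond, C7-C8 rises to a double bond, and C3-C7 drops to a single bond. Across the double bond at C6 and C3, the methyl group and C7 are drawn trans, and C8 is now a terminal methylene. C5-O2, a double bond in the ketone, is a triple bond in carbon monoxide, with a formal negative charge on C5 and a formal positive charge on O2.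

A reaction energy is the difference between the separate, relaxed molecules of the two sides; the comparison is of electronic energies in the gas phase; one set of geometries, optimised at B3LYP-D3(BJ)/def2-SVP, serves both levels. For this step the calculation gives a reaction energy of 30.8 kcal/mol at B3LYP-D3(BJ)/def2-SVP and of 23.7 kcal/mol at B3LYP-D3(BJ)/def2-TZVP: the reaction energy shifts by -7.1 kcal/mol. In this class, with 454 steps counted, the median shift is -6.3 kcal/mol, with eight of ten between -6.9 kcal/mol and -5.6 kcal/mol; this step is among those counted and lies under that span. As to a further step of the class, take 6.3 kcal/mol off the value at B3LYP-D3(BJ)/def2-SVP, and the result estimates that step's reaction energy at B3LYP-D3(BJ)/def2-TZVP, allowing 0.7 kcal/mol, as far as that span reaches from the median; what the margin covers is the shift's spread among the counted steps, not the error of either level. This step by the rule: 30.8 kcal/mol less 6.3 kcal/mol comes to 24.5 kcal/mol; the calculation at B3LYP-D3(BJ)/def2-TZVP has 23.7 kcal/mol; the two values lie 0.8 kcal/mol apart, outside the margin.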